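What does the step `O=[c:3]1[o:9][c:8](-c2ccc(-c3ccoc3)o2)[n:5][s:7]1>>O=[C:3]=[O:9].c1cc(-c2ccc([C:8]#[N+:5][S-:7])o2)co1` make and unmake, bond by bond, between its labelled atoms?

C8 bears the one substituent of the reactant's central heterocycle: a furan ring joined through a carbon next to its oxygen. The other carbon next to that oxygen carries a second furan ring, joined through a ring carbon with no bond to that ring's oxygen. C3 bears an oxygen outside the heterocycle as a carbonyl group. The heterocycle is a five-membered ring of two carbons, one oxygen, one nitrogen and one sulfur. In it, O9 links C3 to C8, N5 is bonded to C8, and S7 links N5 to C3. None of these ring atoms carries hydrogen.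

The step drawn here, read from left to right, is a loss of carbon dioxide from a 1,3,4-oxathiazol-2-one to a nitrile sulfide.

The product side holds two molecules. One is carbon dioxide, built from C3, its carbonyl oxygen and O9. The other is the nitrile sulfide, a chain of C8, N5 and S7 with the furan pair on C8. Two ring bonds break: C8-O9 and S7-C3. No new pair of atoms becomes bonded. C3-O9, a single bond in the reactant, rises to a double bond, and C3 ends with a double bond to each of its two oxygens. C8-N5 stands as a triple bond in the nitrile sulfide. There, N5 carries a formal positive charge and S7 a formal negative charge, while the reactant is drawn with no formal charges.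

The geometries come from B3LYP-D3(BJ)/def2-SVP and stay the same at both levels; each reaction energy is taken between the separate, relaxed molecules of the two sides; electronic energies in the gas phase are used throughout. This step's reaction energy is 13.2 kcal/mol at B3LYP-D3(BJ)/def2-SVP and 11.0 kcal/mol at B3LYP-D3(BJ)/def2-TZVP; the shift is -2.2 kcal/mol. In this class, with 261 steps counted, the median shift is -2.9 kcal/mol and eight of ten fall between -3.2 kcal/mol and -2.2 kcal/mol; this step, one of those counted, lies at the upper end of that span. With a further step of this class in hand, its reaction energy at B3LYP-D3(BJ)/def2-SVP less 2.9 kcal/mol stands for the one at B3LYP-D3(BJ)/def2-TZVP, usually to within 0.7 kcal/mol, that span's farthest reach from its median; that margin is on the change of level alone. Worked on this step, 13.2 kcal/mol less 2.9 kcal/mol makes 10.3 kcal/mol; at B3LYP-D3(BJ)/def2-TZVP the calculation gives 11.0 kcal/mol; the difference, 0.7 kcal/mol, is inside the margin.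

How often such an estimate holds was counted on some computed cases of the class; for further cases it may hold less often.

On the same geometries the more reliable ωB97M-V/def2-TZVP gives this step a reaction energy of +21.8 kcal/mol.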